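`FC(F)(F)/[CH:7]=[CH:8]/[CH:5]=[CH2:4].O=C1OC(=O)[CH:6]=[CH:9]1`

The question is this: when the group on the diene terminus C7 is varied over twelve members, how high are the barriers of the cycloaddition to the anhydride, and which other quantity goes along with them?

In every member the varied group sits directly on C7, one terminus of the four-carbon chain C7, C8, C5, C4. The other terminus, C4, is a methylene end with no group on it, and the inner carbons C8 and C5 bear only hydrogen. The partner is the same in all twelve, `O=C1[CH:9]=[CH:6]C(=O)O1`, a five-membered ring in which C6 and C9 each carry one hydrogen and each stand next to a carbonyl carbon. With the trifluoromethyl member as the example, the reaction is `FC(F)(F)/[CH:7]=[CH:8]/[CH:5]=[CH2:4].O=C1OC(=O)[CH:6]=[CH:9]1>>O=C1OC(=O)[C@@H:6]2[C@@H:7](C(F)(F)F)[CH:8]=[CH:5][CH2:4][C@H:9]12`.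

Two bonds form in every member, C4-C9 and C7-C6. C5-C8 rises to a double bond. C4-C5, C8-C7 and C9-C6 each drop to a single bond. The reacting atoms C4, C5, C8, C7, C6 and C9 form a ring of six atoms at the transition state in all twelve members. The drawn product has a new six-membered ring that shares the bond C9-C6 with the anhydride ring and keeps the varied group on C7.

What differs from member to member is the group on C7, and the members sort by the atom that joins it to C7. Four attach through carbon: trifluoromethyl, methyl, cyclopropyl and methoxymethyl. In the methoxymethyl member an ether oxygen stands one carbon away from C7. Two attach through oxygen, methoxy as in `[CH2:4]=[CH:5]/[CH:8]=[CH:7]/OC` and acetoxy as in `[CH2:4]=[CH:5]/[CH:8]=[CH:7]/OC(C)=O`, where the oxygen on C7 is also bonded to a carbonyl carbon. Two attach through sulfur, methylthio and ethylthio, and these differ by one carbon on the sulfur. Three attach through a halogen: fluoro, chloro and bromo. The nitro member attaches through a nitrogen that carries a formal positive charge as drawn, `C=C/C=C/[N+](=O)[O-]`.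

From these structures the forecaster reasoned that the barriers would follow the donor strength of the group on C7. It argued that a good donor would raise the highest occupied orbital of the diene toward this electron-poor partner. The forecaster judged that the two sulfur groups would be the best donors and would give the lowest barriers. Ethylthio should sit marginally above methylthio. Methoxy should come next, and cyclopropyl should come after it. The forecaster thought that the acetoxy lone pair would be partly drained by its carbonyl, and acetoxy should therefore stand behind cyclopropyl. Methyl and methoxymethyl should then act as ordinary alkyl donors, with methoxymethyl just behind methyl. Among the halogens the barrier should go up from bromo through chloro to fluoro as withdrawal grows. The forecaster expected that trifluoromethyl would come above the halogens and that nitro, as the strongest acceptor, would have the highest barrier of all.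

Turning to the energies, the level is ωB97M-V/def2-TZVP//B3LYP-D3(BJ)/def2-SVP in the gas phase and the energies are given in electronic energy, unless something else is named; a barrier is counted from the separated molecules. The members are compared by their exo transition states, and the endo ones are left out. The blind forecast that the barriers would rise in the order the methylthio member, the ethylthio member, the methoxy member, the cyclopropyl member, the acetoxy member, the methyl member, the methoxymethyl member, the bromo member, the chloro member, the fluoro member, the trifluoromethyl member and the nitro member does not hold: in rising order of the barrier in electronic energy above the separated molecules at ωB97M-V/def2-TZVP//B3LYP-D3(BJ)/def2-SVP in the gas phase: the methoxymethyl member, 11.4 kcal/mol; the acetoxy member, 13.0 kcal/mol, and the ethylthio member, 13.0 kcal/mol, and the methylthio member, 13.0 kcal/mol, and the methyl member, 13.1 kcal/mol, and the methoxy member, 13.3 kcal/mol, and the cyclopropyl member, 13.5 kcal/mol, about the same; the fluoro member, 15.8 kcal/mol, and the chloro member, 16.3 kcal/mol, and the bromo member, 16.4 kcal/mol, about the same; the nitro member, 18.6 kcal/mol, and the trifluoromethyl member, 18.8 kcal/mol, about the same. The twelve members span a range of 7.4 kcal/mol between the lowest and the highest value of the barrier in electronic energy above the separated molecules at ωB97M-V/def2-TZVP//B3LYP-D3(BJ)/def2-SVP in the gas phase in the series. The method used for the geometries gives a range of 7.8 kcal/mol between the lowest and the highest value of the barrier in electronic energy above the separated molecules at B3LYP-D3(BJ)/def2-SVP in the gas phase in the series.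

The first quantity to set beside these barriers is the distance between the two carbons that join at the substituted end. With sulfur on C7 the optimised structures have C7-C6 at 2.54 Å at the transition state of the methylthio member and C7-C6 at 2.55 Å at the transition state of the ethylthio member. With oxygen on C7 they have C7-C6 at 2.52 Å at the transition state of the methoxy member and C7-C6 at 2.37 Å at the transition state of the acetoxy member. Three of the groups attached through carbon come with C7-C6 at 2.33 Å at the transition state of the trifluoromethyl member, C7-C6 at 2.35 Å at the transition state of the methyl member and C7-C6 at 2.36 Å at the transition state of the cyclopropyl member. The fourth has C7-C6 at 2.32 Å at the transition state of the methoxymethyl member, and the group attached through nitrogen has C7-C6 at 2.28 Å at the transition state of the nitro member. The halogens give C7-C6 at 2.32 Å at the transition state of the fluoro member, C7-C6 at 2.34 Å at the transition state of the chloro member and C7-C6 at 2.34 Å at the transition state of the bromo member.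

Does the C7-C6 distance at the transition state go along with the barrier here?

Among the twelve members, in twenty-five of the thirty pairs that differ in both, the lower barrier in electronic energy above the separated molecules at ωB97M-V/def2-TZVP//B3LYP-D3(BJ)/def2-SVP in the gas phase goes with the longer C7-C6 distance at the transition state, in the other five with the shorter; in seventeen further pairs the barrier differs though that distance does not.

Charges come next, taken at C7. The charges are IAO charges and the bond orders are of Wiberg's kind, in the IAO basis, at B3LYP-D3(BJ)/def2-SVP. In rising order of the charge on C7 at the transition state: the ethylthio member, -0.21 e, and the methylthio member, -0.21 e, about the same; the bromo member, -0.17 e, and the trifluoromethyl member, -0.16 e, about the same; the chloro member, -0.11 e; the methoxymethyl member, -0.08 e, and the cyclopropyl member, -0.07 e, and the nitro member, -0.07 e, and the methyl member, -0.06 e, about the same; the acetoxy member, 0.11 e, and the methoxy member, 0.13 e, about the same; the fluoro member, 0.20 e.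

Does the charge on C7 at the transition state go along with the barrier?

Among the twelve members, in twenty-two of the forty-one pairs that differ in both, the lower barrier in electronic energy above the separated molecules at ωB97M-V/def2-TZVP//B3LYP-D3(BJ)/def2-SVP in the gas phase goes with the more positive charge on C7 at the transition state, in the other nineteen with the more negative: the two do not go one way together; in six further pairs the barrier differs though that charge does not.

The last quantity is how evenly the two forming bonds change. The transition state is early in all twelve members. Among the groups attached through sulfur, the calculation has a synchronicity of 0.63 at the transition state of the methylthio member and a synchronicity of 0.62 at the transition state of the ethylthio member. At the transition state of the methylthio member, C4-C9 is further along than C7-C6, and C4-C9 is further along than C7-C6 at the transition state of the ethylthio member. The methoxy member stands beside them with a synchronicity of 0.65 at the transition state of the methoxy member, and C4-C9 is further along than C7-C6 at the transition state of the methoxy member. Two other groups come with a synchronicity of 0.94 at the transition state of the nitro member and a synchronicity of 0.93 at the transition state of the methoxymethyl member. For these two, C4-C9 and C7-C6 are about equally far along at the transition state of the nitro member, and C4-C9 and C7-C6 are about equally far along at the transition state of the methoxymethyl member. On the overall progress of bond making, the two forming bonds have made 34% of their change in bond order on average at the transition state of the methoxy member, and the two forming bonds have made 33% of their change in bond order on average at the transition state of the nitro member.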